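`FC(F)[CH2:5][OH:9].N#CC[N:3]=[CH2:6]`

In the alcohol, C5 bears the hydroxyl group O9-H9, the hydrogen H5 and a difluoromethyl group; in the imine, N3 bears a cyanomethyl group and is double-bonded to the methylene carbon C6. The step as drawn is `FC(F)[CH2:5][OH:9].N#CC[N:3]=[CH2:6]>>FC(F)[CH:5]=[O:9].N#CC[NH:3][CH3:6]`. The step drawn here, read from left to right, is an uncatalysed transfer of two hydrogens from an alcohol to an imine. The H5-C6 and H9-N3 bonds form and the H5-C5 and O9-H9 bonds break, while C5-O9 gains double-bond character and C6-N3 drops to a single bond.

From the structures alone, the forecaster reasoned that both hydrogens must be in flight at the same time with no catalyst to help them. It thought the difluoromethyl group would make H5 less hydridic and so push the barrier upward. The cyanomethyl group should slightly weaken the proton-accepting half of the transfer at N3. The unsubstituted imine carbon C6 should be an easy target for H5. For the balance of the step, the forecaster reasoned that hydrogenating the imine would run downhill. It expected dehydrogenating the alcohol to run uphill, and it expected the fluorines to add to that cost. The two halves should nearly cancel and leave a slightly exothermic step.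

How high is the climb? For the numbers, energies are given in electronic energy at ωB97M-V/def2-TZVP//B3LYP-D3(BJ)/def2-SVP in the gas phase and a barrier is counted from the separated molecules, unless something else is named. The calculation assigns this step a 29.9 kcal/mol barrier above the separated molecules, in electronic energy at ωB97M-V/def2-TZVP//B3LYP-D3(BJ)/def2-SVP in the gas phase. The blind forecast of 36.0 kcal/mol for the barrier in electronic energy above the separated molecules at ωB97M-V/def2-TZVP//B3LYP-D3(BJ)/def2-SVP in the gas phase proved 6.1 kcal/mol too high.

The complex of the two partners offers a second zero. The same saddle point also carries a 38.0 kcal/mol barrier above the complex of the two partners, in electronic energy at ωB97M-V/def2-TZVP//B3LYP-D3(BJ)/def2-SVP in the gas phase. As for the gap between the two zeros, counted from the complex of the two partners the barrier in electronic energy at B3LYP-D3(BJ)/def2-SVP in the gas phase is 12.5 kcal/mol higher than counted from the separated molecules. One caution: in a basis of this size each partner borrows the other's basis functions once the two are close, which lowers the complex and the transition state by a few kcal/mol against the separated molecules (basis-set superposition).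

Turning to the method, keeping the structures of the saddle point and of the minima on both sides as B3LYP-D3(BJ)/def2-SVP gave them, the barrier in electronic energy above the separated molecules in the gas phase is 18.3 kcal/mol at B3LYP-D3(BJ)/def2-SVP, 24.9 kcal/mol at B3LYP-D3(BJ)/def2-TZVP, 30.0 kcal/mol at M06-2X/def2-TZVP, 27.8 kcal/mol at ωB97X-D/6-311+G(d,p) and 29.9 kcal/mol at ωB97M-V/def2-TZVP. With B3LYP-D3(BJ)/def2-SVP as the reference, B3LYP-D3(BJ)/def2-TZVP//B3LYP-D3(BJ)/def2-SVP gives a barrier, counted from the separated molecules, that is 6.6 kcal/mol higher, in electronic energy in the gas phase. For the two other functionals, with B3LYP-D3(BJ)/def2-SVP as the reference, M06-2X/def2-TZVP//B3LYP-D3(BJ)/def2-SVP gives a barrier, counted from the separated molecules, that is 11.7 kcal/mol higher, in electronic energy in the gas phase; likewise, with B3LYP-D3(BJ)/def2-SVP as the reference, ωB97X-D/6-311+G(d,p)//B3LYP-D3(BJ)/def2-SVP gives a barrier, counted from the separated molecules, that is 9.5 kcal/mol higher, in electronic energy in the gas phase.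

Continuum solvent comes last. Going from the gas phase to a conductor-like polarizable continuum model of acetonitrile at B3LYP-D3(BJ)/def2-SVP, in electronic energy, raises the barrier, counted from the separated molecules, by 1.1 kcal/mol, while going from the gas phase to the SMD (solvation model based on density) continuum model of acetonitrile at B3LYP-D3(BJ)/def2-SVP, in electronic energy, moves the barrier, counted from the separated molecules, by 0.1 kcal/mol: the two values count as about the same. Going from the gas phase to a conductor-like polarizable continuum model of toluene at B3LYP-D3(BJ)/def2-SVP, in electronic energy, moves the barrier, counted from the separated molecules, by 0.7 kcal/mol: the two values count as about the same, and going from the gas phase to the SMD (solvation model based on density) continuum model of toluene at B3LYP-D3(BJ)/def2-SVP, in electronic energy, moves the barrier, counted from the separated molecules, by 0.0 kcal/mol: the two values count as about the same.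

The path leads on to the aldehyde and the amine. The step has a reaction energy of 2.1 kcal/mol between the minima at the two ends of the path, in electronic energy at ωB97M-V/def2-TZVP//B3LYP-D3(BJ)/def2-SVP in the gas phase. The same step also shows a reaction energy of 1.2 kcal/mol between the minima at the two ends of the path, in electronic energy at B3LYP-D3(BJ)/def2-SVP in the gas phase. The two sides have a reaction energy of -1.0 kcal/mol between the separate, relaxed molecules of the two sides, in electronic energy at ωB97M-V/def2-TZVP//B3LYP-D3(BJ)/def2-SVP in the gas phase. The blind forecast of -2.0 kcal/mol for the reaction energy in electronic energy between the separate, relaxed molecules of the two sides at ωB97M-V/def2-TZVP//B3LYP-D3(BJ)/def2-SVP in the gas phase proved 1.0 kcal/mol too low, which counts as a hit.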